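`N#CC[C:6]1=[CH:7][C@H:9]2CC[C@@H:8]1[C:3]2=[O:2]`

The bonds that have to be broken are C9-C3 and C8-C3, in the reaction `N#CC[C:6]1=[CH:7][C@H:9]2CC[C@@H:8]1[C:3]2=[O:2]>>N#CC[C:6]1=[CH:8]CC[CH:9]=[CH:7]1.[C-:3]#[O+:2]`. The step drawn here, read from left to right, is a cheletropic loss of carbon monoxide from a cyclic ketone to a diene. The reactant is a bicyclic ketone with seven ring carbons. Its carbonyl carbon C3 forms a one-atom bridge between C8 and C9, and its three bonded partners are C8, C9 and O2. C8 and C9 each bear one hydrogen. They are also linked by a bridge of two methylene groups and by a bridge of C6 and C7, which are joined by a double bond. C6 bears the cyanomethyl group, and C7 bears one hydrogen. With C3 gone, C6, C7, C8, C9 and the two methylene carbons make up the six-membered ring of the product. In that ring, C9-C7 rises to a double bond, C6-C8 rises to a double bond, and C7-C6 drops to a single bond. C3 leaves with O2 as carbon monoxide, where C3-O2 rises to a triple bond, drawn with a formal negative charge on C3 and a formal positive charge on O2. All barriers rest on electronic energies from B3LYP-D3(BJ)/def2-SVP; a solvent model enters by single points alone, on the geometries optimised in the gas phase; barriers are heights above the reactant at its lowest located minimum. This step has a barrier of 34.2 kcal/mol in the gas phase and one of 35.2 kcal/mol in a conductor-like polarizable continuum model of toluene: a change of +1.0 kcal/mol. With 453 steps of this class counted, a median shift of +1.1 kcal/mol is found, and a span of +0.6 kcal/mol to +1.4 kcal/mol for eight of ten; this step belongs to those counted and lies within that span. With a further step of the class in view, the class's rule gives that step's barrier in the conductor-like model of toluene as the one in the gas phase plus 1.1 kcal/mol, plus or minus 0.5 kcal/mol, the span's greatest distance from the median; the margin tells how well the one medium's barrier can stand in for the other's, nothing on the continuum model's accuracy. Worked through for this step, 34.2 kcal/mol plus 1.1 kcal/mol equals 35.3 kcal/mol; in the conductor-like model of toluene the calculation finds 35.2 kcal/mol; the two lie 0.1 kcal/mol apart, inside the margin; the barrier in the gas phase, left as it is, lies 1.0 kcal/mol from the value computed in the conductor-like model of toluene.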